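Question: for the rearrangement `C=[C:3]1C[N:8]=[C:9](N)[O:5]1>>C=[C:3]1C[N:8]1[C:9](N)=[O:5]`, which bonds change, how does the saddle point look, and how high is the barrier?

The reactant `C=[C:3]1C[N:8]=[C:9](N)[O:5]1` is a five-membered ring. C3 is a ring carbon that carries an exocyclic methylene group and is bonded to the ring oxygen O5. O5 is bonded in turn to C9, which bears an amino group and is drawn with a double bond to the ring nitrogen N8. A ring methylene group sits between N8 and C3. In the product `C=[C:3]1C[N:8]1[C:9](N)=[O:5]`, C3, that methylene carbon and N8 make up a three-membered ring, and N8 carries C9 outside the ring as a carbonyl carbon that still holds the amino group.

Setting the two drawings side by side gives four changes. C3-N8 forms. C3-O5 breaks. C9-O5 rises to a double bond. C9-N8 drops to a single bond. The four reacting atoms C3, O5, C9 and N8 make up a four-membered ring at the transition state.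

The forecaster pictured the step as an intramolecular substitution at C3 in which nitrogen would displace oxygen from the same side. It reasoned that C3 is trigonal and that substitution at such a carbon should be difficult. The forecaster judged the small product ring with its exocyclic double bond to be costly, and it thought that the new carbonyl group would repay only part of that cost, so it expected a very high barrier. For the geometry the forecaster argued that N8 already sits near C3 across the ring, so the new bond should need only some shortening. The forecaster thought that the carbon-oxygen bond would be stretched to the point where its bonding is largely gone, and it therefore guessed that the breaking bond would be the further advanced of the two.

How long are the two partial bonds? The calculation gives C3-N8 at 2.06 Å and C3-O5 at 2.24 Å at the transition state. For the forming bond, the forecast of 2.02 Å for C3-N8 came out 0.04 Å too short, which counts as a hit. For the breaking bond, the forecast of 1.92 Å for C3-O5 came out 0.32 Å too short.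

How far has each bond come? A word on the quantities used: the charges are IAO charges and the bond orders are of Wiberg's kind, in the IAO basis, at B3LYP-D3(BJ)/def2-SVP on the data set's geometries. The calculation gives C3-N8 with a bond order of 0.42 at the transition state and C3-O5 with a bond order of 0.20. In shares of the change, C3-N8 has made 39% of its change in bond order, and C3-O5 has made 80% of its change in bond order. On the comparison of the two: the blind forecast that C3-O5 would be further along than C3-N8 at the transition state holds: at the transition state, C3-N8 is less advanced than C3-O5. The two bonds at C9 stand between their drawn values, with C9-O5 with a bond order of 1.45 at the transition state and C9-N8 with a bond order of 1.23. On the position of the saddle point: on average the two forming and breaking bonds stand at 60% of their change in bond order, and this is a central transition state.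

Where does the charge sit? The calculation gives C3 with a charge of 0.23 e at the transition state, O5 with a charge of -0.54 e and N8 with a charge of -0.45 e.

Now the energies, with their convention: unless something else is named, an energy here is an electronic energy at B3LYP-D3/TZVP in the gas phase, and a barrier is counted from the reactant as the data set optimised it on its own. The energies are the RGD1 data set's own, at B3LYP-D3/TZVP; the set assigned the saddle point to this reaction with a trained classifier and reports no path followed from it at a DFT level; bond orders and charges are ours, at B3LYP-D3(BJ)/def2-SVP on the data set's geometries. For the forward step the calculation gives a barrier of 61.9 kcal/mol in electronic energy at B3LYP-D3/TZVP in the gas phase (above the reactant as the data set optimised it on its own). On that height, the blind forecast of 57.0 kcal/mol for the barrier in electronic energy at B3LYP-D3/TZVP in the gas phase (above the reactant as the data set optimised it on its own) came out 4.9 kcal/mol too low. For the two sides the calculation gives a reaction energy of 17.2 kcal/mol in electronic energy at B3LYP-D3/TZVP in the gas phase (between the molecules of the two sides, each as the data set optimised it on its own). For the way back it gives a reverse barrier of 44.8 kcal/mol in electronic energy at B3LYP-D3/TZVP in the gas phase (above the product as the data set optimised it on its own).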